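`COc1ccccc1C[S@@H+:3][Si-:6](C)C>>COc1ccccc1C[S:3][SiH:6](C)C`

`COCC[S@H+:3][Si-:6](C)C>>COCC[S:3][SiH:6](C)C`

As drawn, from left to right, either reaction is a shift of a hydrogen from sulfur to silicon in the Lewis adduct of a silylene with a single thiol molecule, the second half of the insertion into the S-H bond, computed in the gas phase.

The single change between the two structures is one group on a carbon. The 2-methoxyphenyl member carries a benzene ring with a methoxy group on the ring carbon adjacent to the point of attachment; the methoxymethyl member carries an open chain of a methylene, an oxygen and a methyl group. In both members this group is attached to a methylene carbon, and that methylene carbon is bonded to S3. The changed group stands one carbon away from S3, on no atom that gains or loses a bond and next to none of them.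

In each reactant, S3 has a formal positive charge and three neighbours: the methylene carbon, H3 and Si6. Si6 has a formal negative charge and, besides S3, two methyl groups. In both members the Si6-H3 bond forms and the S3-H3 bond breaks. Each product is a neutral molecule with no formal charges. In it, S3 has two neighbours, the methylene carbon and Si6, and Si6 has four: S3, the former H3 and the two methyl groups.

No structure is optimised anew for either level: the geometries are those of B3LYP-D3(BJ)/def2-SVP; no lower barrier is named where the two lie within 1.0 kcal/mol; the kind of energy and the medium stay the same throughout: electronic energy, in the gas phase; the two barriers have the same kind of zero: the reactant at its lowest located minimum.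

At B3LYP-D3(BJ)/def2-SVP the calculation gives 11.0 kcal/mol for the 2-methoxyphenyl member and 12.4 kcal/mol for the methoxymethyl member; between the two lies a gap of 1.4 kcal/mol, the 2-methoxyphenyl member being the lower.

At B3LYP-D3(BJ)/def2-TZVP, the 2-methoxyphenyl member has a barrier of 11.8 kcal/mol and the methoxymethyl member one of 12.1 kcal/mol, a gap of 0.3 kcal/mol: too close to call.

Going from B3LYP-D3(BJ)/def2-SVP to B3LYP-D3(BJ)/def2-TZVP, the barrier of the 2-methoxyphenyl member moves by +0.8 kcal/mol, that of the methoxymethyl member by -0.3 kcal/mol; taken as the methoxymethyl member's barrier less the 2-methoxyphenyl member's, the gap is +1.4 kcal/mol at B3LYP-D3(BJ)/def2-SVP and +0.3 kcal/mol at B3LYP-D3(BJ)/def2-TZVP, a move of 1.1 kcal/mol.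

Taking the counted pairs of the class together, 123 pairs of 117 reactions, 1.3 kcal/mol is the median size of a barrier's move and 0.2 kcal/mol that of a gap's; eight of ten gaps move by 0.4 kcal/mol or less; taken over the 50 pairs whose gap is called at B3LYP-D3(BJ)/def2-SVP: the same order at B3LYP-D3(BJ)/def2-TZVP in 41, the other order in none, too close to call in 9; this pair is among those counted.

Should a further pair of this class come up, the gap at B3LYP-D3(BJ)/def2-SVP carries over to B3LYP-D3(BJ)/def2-TZVP as it is, within 0.4 kcal/mol in eight cases of ten; against a gap's 0.2 kcal/mol, a barrier's own median move is 1.3 kcal/mol: twice as much or more; none of these numbers says how accurate either level is.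

This pair's gap moves by 1.1 kcal/mol, beyond the allowance of 0.4 kcal/mol; the order of the two is called at B3LYP-D3(BJ)/def2-SVP and too close to call at B3LYP-D3(BJ)/def2-TZVP.

How often such an estimate holds was counted on some computed cases of the class; for further cases it may hold less often.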